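`N[O:7][CH2:3][CH:4](N)[NH:6]N>>N[O:7][CH:4](N)[CH2:3][NH:6]N`: which bonds between C3, C4, N6 and O7 have to be made, and which have to be broken? A carbon-nitrogen bond forms, a carbon-oxygen bond forms, a carbon-nitrogen bond breaks and a carbon-oxygen bond breaks: this pattern the step shares with the other members of its class, steps that start from one molecule, all from two public data sets, all recomputed alike. Membership goes by the changing bonds and by which of them share an atom, not by what else the molecule bears; the largest member has 10 non-hydrogen atoms.

Two bonds are made and two are broken here. C3-N6 forms and C4-O7 forms; C3-O7 breaks and C4-N6 breaks.

What kind of molecule carries these bonds? The reactant is an open chain whose two carbons, C3 and C4, are directly bonded to each other.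

What sits at each reacting atom? C3 is a methylene carbon: it bears two hydrogens and O7. C4 bears one hydrogen, an amino group and N6, which makes two nitrogens on that carbon. O7 is bonded to C3 and to the nitrogen of an amino group. N6 holds one hydrogen and carries an amino group of its own.

What shape do the reacting atoms take at the saddle point? There C3, O7, C4 and N6 form a ring of four atoms.

What is new in the product? C3 now bears N6 beside its two hydrogens, and C4 now bears O7 beside its hydrogen and its amino group, one nitrogen and one oxygen on that carbon.

Electronic energies in the gas phase, barriers from the minimum at the reactant end of the path; both levels on geometries from B3LYP-D3(BJ)/def2-SVP. The barrier of this step: 71.1 kcal/mol at B3LYP/def2-SVP; 70.4 kcal/mol at B3LYP-D3(BJ)/def2-SVP; the move, -0.7 kcal/mol. For that change the class's median is -0.2 kcal/mol over 107 steps computed alike; eight of ten lie between -0.8 kcal/mol and +0.3 kcal/mol; this step lies inside that span. A small median move, -0.2 kcal/mol: the allowance is what to mind; the barrier at B3LYP-D3(BJ)/def2-SVP of a next step computed alike is estimated by its barrier at B3LYP/def2-SVP with the class's median added, give or take 0.6 kcal/mol: eight of ten or more of the counted steps lay inside. This step's own two misses: 0.7 kcal/mol with nothing added, 0.5 kcal/mol with the median added (70.9 kcal/mol against 70.4 kcal/mol); the second is within the allowance. This step is one of the 107 steps counted.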